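Start with what sits on the reacting carbons. The diene `[CH2:9]=[CH:7][C:6](=[CH2:1])C` carries a methyl group on C6, next to the methylene end C1; its other methylene end is C9, joined to C7. The partner `CC(=O)/[CH:5]=[CH:8]/Cl` has an acetyl group on C5 and a chlorine on C8. The new bonds C9-C5 and C1-C8 form, so a six-membered carbon ring closes in `CC(=O)[C@H:5]1[CH2:9][CH:7]=[C:6](C)[CH2:1][C@@H:8]1Cl`. In that ring C7-C6 rises to a double bond, while C9-C7, C6-C1 and C5-C8 each drop to a single bond. At the transition state the reacting atoms form a ring of six atoms, in the endo shape, with the acetyl carbonyl group s-cis to the reacting C5-C8 double bond.

From the structures alone, the forecaster reasoned that the acetyl group pulls electron density out of the alkene and that the methyl-bearing diene would therefore react readily with it. It thought that the chlorine would help electronically, and it assumed that the space the chlorine takes up would roughly cancel that help. For the reaction energy, the forecaster argued that trading two pi bonds for two sigma bonds should release a good deal of energy, and it expected the two neighbouring substituents on the new ring to take a little of that back.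

Now the energies need a convention: the level is ωB97M-V/def2-TZVP//B3LYP-D3(BJ)/def2-SVP in the gas phase and the energies are given in electronic energy, unless something else is named; a barrier is counted from the separated molecules. For the climb to the saddle point the calculation gives a barrier in electronic energy above the separated molecules at ωB97M-V/def2-TZVP//B3LYP-D3(BJ)/def2-SVP in the gas phase that comes to 16.8 kcal/mol. On this height, the blind forecast of 16.5 kcal/mol for the barrier in electronic energy above the separated molecules at ωB97M-V/def2-TZVP//B3LYP-D3(BJ)/def2-SVP in the gas phase came out 0.3 kcal/mol too low, which counts as a hit. The ring product comes with a -48.9 kcal/mol reaction energy in electronic energy between the separate, relaxed molecules of the two sides at ωB97M-V/def2-TZVP//B3LYP-D3(BJ)/def2-SVP in the gas phase. The blind forecast of -38.0 kcal/mol for the reaction energy in electronic energy between the separate, relaxed molecules of the two sides at ωB97M-V/def2-TZVP//B3LYP-D3(BJ)/def2-SVP in the gas phase came out 10.9 kcal/mol too high.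

The same saddle point can also be counted from another starting point. The two molecules form a complex on the way in, and from there one finds a barrier in electronic energy above the complex of the two partners at ωB97M-V/def2-TZVP//B3LYP-D3(BJ)/def2-SVP in the gas phase that comes to 19.4 kcal/mol. At the geometry's own level, counted from the complex of the two partners the barrier in electronic energy at B3LYP-D3(BJ)/def2-SVP in the gas phase is 4.7 kcal/mol higher than counted from the separated molecules. One caution: in a basis of this size each partner borrows the other's basis functions once the two are close, which lowers the complex and the transition state by a few kcal/mol against the separated molecules (basis-set superposition).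

What remains is the choice of method on fixed structures: keeping the structures of the saddle point and of the minima on both sides as B3LYP-D3(BJ)/def2-SVP gave them, the barrier in electronic energy above the separated molecules in the gas phase is 9.8 kcal/mol at B3LYP-D3(BJ)/def2-SVP, 9.5 kcal/mol at B3LYP-D3(BJ)/6-31G(d), 16.4 kcal/mol at M06-2X/def2-TZVP, 11.6 kcal/mol at PBE0-D3(BJ)/def2-TZVP and 16.8 kcal/mol at ωB97M-V/def2-TZVP. Going through the shifts one at a time, in electronic energy in the gas phase, the change from B3LYP-D3(BJ)/def2-SVP to B3LYP-D3(BJ)/6-31G(d)//B3LYP-D3(BJ)/def2-SVP moves the barrier, counted from the separated molecules, by 0.3 kcal/mol, which counts as about the same. Next, in electronic energy in the gas phase, the change from B3LYP-D3(BJ)/def2-SVP to PBE0-D3(BJ)/def2-TZVP//B3LYP-D3(BJ)/def2-SVP raises the barrier, counted from the separated molecules, by 1.8 kcal/mol. Finally, in electronic energy in the gas phase, the change from B3LYP-D3(BJ)/def2-SVP to M06-2X/def2-TZVP//B3LYP-D3(BJ)/def2-SVP raises the barrier, counted from the separated molecules, by 6.6 kcal/mol.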